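A: The forecaster could see the structures and the bonds that change, and it could see no number of the calculation.

B: Then show me what it had in front of it.

A: The step as drawn is `C[S@@:1](=[O:3])[C:6](C)(C)[CH2:2]C(F)(F)F>>C[S:1][OH:3].C[C:6](C)=[CH:2]C(F)(F)F`.

B: Read the left side for me, atom by atom.

A: S1 carries a methyl group and O3, and S1 is bonded to C6. C6 bears two methyl groups and is bonded to C2. C2 carries the trifluoromethyl group and H2.

B: And what does the right side hold?

A: Two molecules, `C[S:1][OH:3]` and `C[C:6](C)=[CH:2]C(F)(F)F`. H2-O3 forms, while H2-C2 and C6-S1 break, C2-C6 rises to a double bond, and S1-O3 drops to a single bond.

The step drawn here, read from left to right, is a sulfoxide syn elimination.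

B: How did the forecaster reason from that drawing?

A: The forecaster pictured O3 reaching over to H2 in one concerted motion. It reasoned that the two methyl groups on C6 would weaken C6-S1. It also reasoned that these groups would stabilize positive character on C6 as the bond stretched. The forecaster thought that the trifluoromethyl group would make H2 more acidic, and that this would help the transfer to oxygen.

B: What should those effects do to the height of the step?

A: Both effects should push the barrier below that of a plain dialkyl sulfoxide.

B: And what shape did it give the transition state?

A: The forecaster pictured C6-S1 as stretched and H2 as lying between C2 and O3. It reasoned that neither motion would be near completion. The forecaster concluded that the transition state would be central.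

B: Now the calculation. Which energies are we reading?

A: Unless the sentence names something else, read every energy as electronic energy at ωB97M-V/def2-TZVP on geometries from B3LYP-D3(BJ)/def2-SVP in the gas phase and every barrier as measured from the minimum at the reactant end of the path.

B: How high is the step, then?

A: The calculation arrives at a 29.3 kcal/mol barrier in electronic energy above the minimum at the reactant end of the path at ωB97M-V/def2-TZVP//B3LYP-D3(BJ)/def2-SVP in the gas phase. The blind forecast of 25.0 kcal/mol for the barrier in electronic energy above the minimum at the reactant end of the path at ωB97M-V/def2-TZVP//B3LYP-D3(BJ)/def2-SVP in the gas phase lies 4.3 kcal/mol under the calculated value. Next comes a reaction energy of 10.2 kcal/mol in electronic energy between the minima at the two ends of the path at ωB97M-V/def2-TZVP//B3LYP-D3(BJ)/def2-SVP in the gas phase.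

B: Turn to the geometry, and take the bond to sulfur first.

A: The optimised structures have a C6-S1 distance of 1.92 Å at the reactant end of the path and then a C6-S1 distance of 2.42 Å at the transition state. The forecast of 2.35 Å for C6-S1 is 0.07 Å shorter than the calculated value and counts as a hit.

B: What about the hydrogen, on each of its two sides?

A: For the bond to carbon, the path starts from an H2-C2 distance of 1.11 Å at the reactant end of the path and arrives at an H2-C2 distance of 1.37 Å at the transition state. On the oxygen side the computed structures show an H2-O3 distance of 0.97 Å at the product end of the path and an H2-O3 distance of 1.24 Å at the transition state. The forecast of 1.35 Å for H2-O3 is 0.11 Å longer than the calculated value.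

B: How far have the bonds come at the saddle point?

A: The charges are IAO charges and the bond orders are of Wiberg's kind, in the IAO basis, at B3LYP-D3(BJ)/def2-SVP. The saddle point carries H2-O3 with a bond order of 0.44 at the transition state and H2-C2 with a bond order of 0.44. The bond order of H2-C2 at the transition state, 0.44, and that of C6-S1, 0.41, are about the same. For the bond between the two alkene carbons, the calculation has C2-C6 with a bond order of 1.28 at the transition state.

B: And what do sulfur and oxygen carry along the way?

A: S1 has 1.00 e on S1 at the reactant end of the path and then 0.62 e on S1 at the transition state. O3 has -0.87 e on O3 at the reactant end of the path and then -0.69 e on O3 at the transition state.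

B: Put the bonds on a common scale for me, from one end of the path to the other.

A: H2-O3 has made 51% of its change in bond order, and H2-C2 has made 52% of its change in bond order. C6-S1 has made 48% of its change in bond order. The three forming and breaking bonds have made 50% of their change in bond order on average.

B: What of the two bonds at the hydrogen?

A: H2-C2 and H2-O3 are about equally far along at the transition state. Along the path H2-C2 and H2-O3 change together. The calculation assigns a synchronicity of 0.98 at the transition state.

B: What is the overall shape of the path, and where on it does the transition state stand?

A: The path runs in one stage. The blind forecast that the transition state would be central holds: this is a central transition state.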